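Notes to self on this step. The forecaster could see the structures and which bonds change. It could not see a single number from the calculation.

The step as drawn: `c1(CC)nc2c(ccnc2n1[C@H](C)CCC)-c1c(C)n[c:5]([Cl:3])cc1.c1n[n-:2]cc1>>c1cnc2c(nc(n2[C@@H](CCC)C)CC)c1-c1cc[c:5](nc1C)-[n:2]1nccc1.[Cl-:3]`

As drawn, the step is an attack of an anion at an aromatic carbon that carries a halogen.

C5 is the pyridine carbon that bears Cl3, and it is bonded to the ring nitrogen. N2 is the anionic nitrogen of the pyrazolide, a five-membered ring with two adjacent nitrogens. A methyl group stands on the other carbon bonded to the ring nitrogen. In the products N2 is bonded to C5 and Cl3 has left as chloride, so C5-N2 forms and C5-Cl3 breaks.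

The forecaster reasoned that the ring nitrogen could take up the negative charge of the attack. It thought the methyl group too remote to hinder the approach. To the forecaster, the pyrazolide was a delocalised, fairly soft and weak anionic nucleophile. The forecaster assumed that ion-dipole contacts and weak contacts to ring hydrogens would stabilise the two partners before attack. It concluded that both points should add to the barrier. The forecaster reasoned that the new bond to nitrogen would offset only part of the lost carbon-chlorine bond. It expected C5-N2 to be substantially formed but stretched at the saddle point. It expected C5-Cl3 to be elongated there, since chlorine should depart as the ring charge builds.

Now the calculation. OrbMol v2 (a neural network potential) supplied both energies and geometries. For everything below, barriers count from the complex of the two partners, as gas-phase electronic energy.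

For the attack of N2 on C5, the computation shows a 22.7 kcal/mol barrier. The blind guess of 17.0 kcal/mol for the barrier lay 5.7 kcal/mol too low. Next comes a reaction energy that comes to -30.6 kcal/mol between the path's two minima, the products lying together as one complex. At this level the step is downhill, so the guess that the new bond would offset only part of the lost one did not hold overall. The barrier is counted from one arrangement and conformer of the partners, and a lower one may exist.

On to the two bonds. Wiberg bond orders and charges are from GFN2-xTB.

For the new bond, the optimised structures give C5-N2 measuring 1.42 Å at the path's product end. Beside that stand a bond order of 0.34 for C5-N2 at the saddle point and C5-N2 measuring 2.05 Å in the transition structure. The forecast of 1.85 Å for C5-N2 proved 0.20 Å too short.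

The bond to the leaving chlorine shows C5-Cl3 at 1.76 Å at the reactant end. Next to it come a bond order of 0.91 for C5-Cl3 at the saddle and C5-Cl3 measuring 1.78 Å in the transition state. The forecast of 2.12 Å for C5-Cl3 came out 0.34 Å too long. The potential aims to copy ωB97M-V with def2-TZVPD. The energy of the saddle point was lowered by three tenths of a kcal/mol, to match DFT on steps of this kind.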